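`O=[c:1]1[o:5][n:3][c:8](-[c:9]2cc(F)cc(F)c2)[o:7]1>>O=[C:1]=[O:5].Fc1cc(F)c[c:9]([N:3]=[C:8]=[O:7])c1`

`COc1cc[c:9](-[c:8]2[n:3][o:5][c:1](=O)[o:7]2)cc1>>COc1cc[c:9]([N:3]=[C:8]=[O:7])cc1.O=[C:1]=[O:5]`

The two reactions drawn here belong to one class: read from left to right, each is a loss of carbon dioxide from a dioxazolone to an isocyanate (the Lossen type).

Same core in the 3,5-difluorophenyl member and the 4-methoxyphenyl member: a five-membered ring of C1, O5, N3, C8 and O7. C1 carries a carbonyl oxygen outside the ring and is bonded to O5 and O7, N3 is bonded to O5 and C8, and O7 links C8 back to C1. C8 also carries an aryl ring through C9. The bond changes are the same in both: C9-N3 forms, C9-C8 breaks, N3-O5 breaks and C1-O7 breaks. That makes one new bond and three broken ones. C8-O7 rises to a double bond, and so does O5-C1.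

The changed group is the aryl ring on C8. Its attachment atom C9 is bonded to C8 in the reactant and to N3 in the isocyanate, and the ring substituents are further off. In the 3,5-difluorophenyl member, two fluorines stand on the ring carbons meta to C9. In the 4-methoxyphenyl member, one methoxy group stands para to C9.

Products: carbon dioxide, made of C1, O5 and the carbonyl oxygen, and an aryl isocyanate, with C9 on N3 and the chain N3, C8, O7.

All barriers here are electronic energies in the gas phase; the two barriers have the same kind of zero: the reactant at its lowest located minimum; at 1.0 kcal/mol or less a gap counts as too close to call; no structure is optimised anew for either level: the geometries are those of B3LYP-D3(BJ)/def2-SVP.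

The 3,5-difluorophenyl member's barrier stands at 42.9 kcal/mol and the 4-methoxyphenyl member's at 41.8 kcal/mol at B3LYP/def2-SVP; the gap is 1.1 kcal/mol, and the lower barrier is the 4-methoxyphenyl member's.

For the 3,5-difluorophenyl member the barrier at B3LYP-D3(BJ)/def2-SVP is 42.7 kcal/mol, for the 4-methoxyphenyl member it is 41.5 kcal/mol; between the two lies a gap of 1.2 kcal/mol, the 4-methoxyphenyl member being the lower.

The barriers move by -0.2 kcal/mol for the 3,5-difluorophenyl member and by -0.3 kcal/mol for the 4-methoxyphenyl member between B3LYP/def2-SVP and B3LYP-D3(BJ)/def2-SVP; the 4-methoxyphenyl member's barrier less the 3,5-difluorophenyl member's makes a gap of -1.1 kcal/mol before the change and of -1.2 kcal/mol after, a move of 0.1 kcal/mol.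

Among 269 counted pairs that 190 reactions of the class form, by size, the median move is 0.3 kcal/mol for a barrier and 0.1 kcal/mol for a gap, and eight gaps of ten move by 0.2 kcal/mol or less; the order that is called at B3LYP/def2-SVP, in 61 pairs, stands at B3LYP-D3(BJ)/def2-SVP in 48, is turned round in none and is too close to call in 13; the count takes in this pair too.

With a further pair of the class in view, the gap at B3LYP/def2-SVP stands for the gap at B3LYP-D3(BJ)/def2-SVP, give or take 0.2 kcal/mol in eight cases of ten; the barriers themselves move at least twice as far: 0.3 kcal/mol in the median against 0.1 kcal/mol; what is counted is what the change of level does to a pair's gap, not the error of either level.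

For this pair the gap's move is 0.1 kcal/mol: within the 0.2 kcal/mol that covers eight cases of ten; and the order stands: the lower barrier is the 4-methoxyphenyl member's at B3LYP/def2-SVP and at B3LYP-D3(BJ)/def2-SVP.

How often such an estimate holds was counted on some computed cases of the class; for further cases it may hold less often.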